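`COC(OC)[C:7]1=[C:2](Cl)[CH2:1][N:9]=[N:3][CH2:5]1`

The question: what happens to the bonds C1-N9 and C5-N3 in `COC(OC)[C:7]1=[C:2](Cl)[CH2:1][N:9]=[N:3][CH2:5]1>>COC(OC)[C:7]([C:2](Cl)=[CH2:1])=[CH2:5].[N:9]#[N:3]`?

As drawn, from left to right, this step is a retro-Diels-Alder loss of dinitrogen from a 3,6-dihydropyridazine to a diene.

C1-N9 and C5-N3 break, and no bond forms between atoms that were apart. The reactant is a six-membered ring of C7, C2, C1, N9, N3 and C5, with a double bond between C7 and C2 and another between N9 and N3. C1 and C5 are methylene carbons, with two hydrogens each. C2 bears a chlorine atom. C7 bears a dimethoxymethyl group, whose central carbon carries one hydrogen and two methoxy groups. One product is a diene, whose ends are the methylene carbons C1 and C5; the other is dinitrogen, made of N9 and N3 alone. C1-C2 rises to a double bond, and C7-C5 rises to a double bond. C2-C7 drops to a single bond. N3-N9 rises to a triple bond.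

A solvent model enters by single points alone, on the geometries optimised in the gas phase; all barriers rest on electronic energies from B3LYP-D3(BJ)/def2-SVP; the zero of every barrier is the reactant at its lowest located minimum. For this step the calculation gives a barrier of 13.0 kcal/mol in a conductor-like polarizable continuum model of acetonitrile and of 13.6 kcal/mol in the SMD (solvation model based on density) continuum model of acetonitrile; that makes a shift of +0.6 kcal/mol. Looking at all 345 counted steps of this class, the median shift of the barrier is +0.7 kcal/mol; eight of ten lie between +0.5 kcal/mol and +0.9 kcal/mol; this step is one of the counted; it lies within that span. If a further step of this class is in question, the class's rule gives that step's barrier in the SMD model of acetonitrile as the one in the conductor-like model of acetonitrile plus 0.7 kcal/mol, in most cases within 0.2 kcal/mol, the span's greatest distance from the median; the margin takes up the spread of the shift: how near a continuum model comes to a real solvent is another matter. Carried out on this step, the rule gives 13.0 kcal/mol plus 0.7 kcal/mol, that is 13.7 kcal/mol, beside 13.6 kcal/mol computed in the SMD model of acetonitrile, and that leaves 0.1 kcal/mol, inside the margin; the barrier in the conductor-like model of acetonitrile, left as it is, lies 0.6 kcal/mol from the value computed in the SMD model of acetonitrile.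

How often such an estimate holds was counted on some computed cases of the class; for further cases it may hold less often.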